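In `C/[C:8](C1CC1)=[S+:4]\[O-:7]` the carbon C8 carries a methyl group and a cyclopropyl group and is double-bonded to S4, which bears a formal positive charge, while O7 on sulfur bears a formal negative charge. In `FC(F)(F)[C:6]#[CH:9]` the triple bond joins C6, which carries the trifluoromethyl group, to the terminal C9, which carries a hydrogen. The step as drawn reads `C/[C:8](C1CC1)=[S+:4]\[O-:7].FC(F)(F)[C:6]#[CH:9]>>C[C@@:8]1(C2CC2)[S:4][O:7][CH:9]=[C:6]1C(F)(F)F`. As drawn, from left to right, this step is a 1,3-dipolar cycloaddition of a sulfine (a thiocarbonyl oxide) to an alkyne. In the product C8 is bonded to C6 and O7 to C9, so two bonds form and a five-membered ring closes through C8, S4, O7, C9 and C6. C8-S4 drops to a single bond, and C6-C9 drops to a double bond. At the saddle point the reacting atoms form a ring of five atoms. That saddle point and the minima on both sides were optimised at B3LYP-D3(BJ)/def2-SVP, and every further level here is a single point on those geometries.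

How high is the barrier to this step, what is the energy of the whole step, and by how much do these numbers differ from level to level? Unless something else is named, an energy here is an electronic energy at B3LYP-D3(BJ)/def2-SVP in the gas phase, and a barrier is counted from the separated molecules. The calculation finds a barrier in electronic energy above the separated molecules at B3LYP-D3(BJ)/def2-SVP in the gas phase that comes to 7.3 kcal/mol. For the step as a whole there is a reaction energy in electronic energy between the separate, relaxed molecules of the two sides at B3LYP-D3(BJ)/def2-SVP in the gas phase that comes to -68.9 kcal/mol.

What do the same structures give at a first single point? This single point yields a barrier in electronic energy above the separated molecules at PBE0-D3(BJ)/def2-TZVP//B3LYP-D3(BJ)/def2-SVP in the gas phase that comes to 16.5 kcal/mol. As a shift, going from B3LYP-D3(BJ)/def2-SVP to PBE0-D3(BJ)/def2-TZVP//B3LYP-D3(BJ)/def2-SVP, in electronic energy in the gas phase, raises the barrier, counted from the separated molecules, by 9.2 kcal/mol. Its counterpart for the whole step is a reaction energy in electronic energy between the separate, relaxed molecules of the two sides at PBE0-D3(BJ)/def2-TZVP//B3LYP-D3(BJ)/def2-SVP in the gas phase that comes to -57.1 kcal/mol.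

A second single point comes next on the same structures. Here the structures give a barrier in electronic energy above the separated molecules at ωB97M-V/def2-TZVP//B3LYP-D3(BJ)/def2-SVP in the gas phase that comes to 18.2 kcal/mol. Expressed as a shift, going from B3LYP-D3(BJ)/def2-SVP to ωB97M-V/def2-TZVP//B3LYP-D3(BJ)/def2-SVP, in electronic energy in the gas phase, raises the barrier, counted from the separated molecules, by 10.9 kcal/mol. The whole step now comes out with a reaction energy in electronic energy between the separate, relaxed molecules of the two sides at ωB97M-V/def2-TZVP//B3LYP-D3(BJ)/def2-SVP in the gas phase that comes to -56.7 kcal/mol.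

A third single point remains. The computed saddle point now has a barrier in electronic energy above the separated molecules at ωB97X-D/6-311+G(d,p)//B3LYP-D3(BJ)/def2-SVP in the gas phase that comes to 15.5 kcal/mol. In the same terms as before, going from B3LYP-D3(BJ)/def2-SVP to ωB97X-D/6-311+G(d,p)//B3LYP-D3(BJ)/def2-SVP, in electronic energy in the gas phase, raises the barrier, counted from the separated molecules, by 8.2 kcal/mol. For the whole step this single point yields a reaction energy in electronic energy between the separate, relaxed molecules of the two sides at ωB97X-D/6-311+G(d,p)//B3LYP-D3(BJ)/def2-SVP in the gas phase that comes to -63.8 kcal/mol.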